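The forecaster could see the drawn structures, the bonds that change, and the level and medium asked for. It saw no energy, no length and no bond order from the calculation.

What do the structures show? The reactant is `C[C@@:3](N)([CH:4]=O)[NH:5][CH:7]=O`. C3 carries a methyl group, an amino group, the formyl carbon C4 and the nitrogen N5, and N5 in turn carries the second formyl carbon C7. The products are `[H]/[N:5]=[C:3](/C)N` and `O=[CH:7][CH:4]=O`. Going from one side to the other, C3-C4 breaks, N5-C7 breaks and C4-C7 forms, while C3-N5 rises to a double bond. The reacting atoms C3, C4, C7 and N5 make up a ring of four.

How high did the forecaster think the barrier would be? The forecaster reasoned that a four-membered array trading two sigma bonds for a new one is orbitally poorly matched for a one-step exchange, so the barrier should be high. It reasoned that the amino group on C3 would push electron density into the developing carbon-nitrogen double bond. It thought that the two carbonyl oxygens could take up some charge, which would temper the cost.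

What geometry did it picture? The forecaster expected C3-C4 to be considerably stretched at the saddle point. It expected the new C4-C7 contact to be somewhat shorter than that. The forecaster argued that all changes are coupled in one ring and should progress jointly, so it judged the transition state to be central.

Now the geometry of the saddle point. For the forming bond the calculation gives C4-C7 at 1.95 Å at the transition state, against C4-C7 at 1.52 Å at the product end of the path. On this distance: the blind forecast of 1.95 Å for C4-C7 at the transition state came out exactly right, which counts as a hit.

Next the carbon-carbon bond that is given up. The calculation puts C3-C4 at 1.56 Å at the reactant end of the path and C3-C4 at 2.26 Å at the transition state. On this distance: the forecast of 2.05 Å for C3-C4 came out 0.21 Å too short.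

The third bond of the exchange is the one from nitrogen to the formyl carbon. The calculation finds N5-C7 at 1.35 Å at the reactant end of the path and N5-C7 at 1.52 Å at the transition state.

How far has each bond come? A convention is needed here: by bond order is meant the Wiberg bond order in the IAO basis, by charge the IAO charge, at B3LYP-D3(BJ)/def2-SVP. According to the calculation, C3-C4 has made 76% of its change in bond order at the transition state, and C4-C7 has made 47% of its change in bond order. For the amide bond, N5-C7 has made 37% of its change in bond order. The changes are thus less in step than the forecaster guessed, with C3-C4 well ahead of the other two bonds. The calculation also finds a C3-N5 bond order of 1.16. Over the set, on average the three forming and breaking bonds stand at 53% of their change in bond order. On the position of the saddle point: the blind forecast that the transition state would be central holds: this is a central transition state.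

What remains is the energy. The convention is this: the level is ωB97M-V/def2-TZVP//B3LYP-D3(BJ)/def2-SVP in the gas phase and the energies are given in electronic energy, unless something else is named; a barrier is counted from the minimum at the reactant end of the path. Between the two ends the calculation gives a 21.9 kcal/mol reaction energy in electronic energy between the minima at the two ends of the path at ωB97M-V/def2-TZVP//B3LYP-D3(BJ)/def2-SVP in the gas phase. For the climb itself, the calculation gives a barrier of 67.5 kcal/mol in electronic energy above the minimum at the reactant end of the path at B3LYP-D3(BJ)/def2-SVP in the gas phase. A second functional gives a barrier of 70.1 kcal/mol in electronic energy above the minimum at the reactant end of the path at M06-2X/def2-TZVP//B3LYP-D3(BJ)/def2-SVP in the gas phase. The third gives a barrier of 70.4 kcal/mol in electronic energy above the minimum at the reactant end of the path at ωB97M-V/def2-TZVP//B3LYP-D3(BJ)/def2-SVP in the gas phase. On the barrier: the blind forecast of 52.0 kcal/mol for the barrier in electronic energy above the minimum at the reactant end of the path at ωB97M-V/def2-TZVP//B3LYP-D3(BJ)/def2-SVP in the gas phase came out 18.4 kcal/mol too low.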